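The bonds to be made and broken are read from the labelled reaction `CO[c:3]1c(=O)o[cH:4][cH:6][cH:2]1.CO[C:9]#[C:1]C>>CO[C@@:3]12C(=O)O[C@@H:4]([CH:6]=[CH:2]1)[C:1](C)=[C:9]2OC`. The step drawn here, read from left to right, is a Diels-Alder reaction of a 2-pyrone with an alkyne. Two bonds have to be made, C3-C9 and C4-C1; none breaks outright, and four existing bonds change their order. The pyrone `CO[c:3]1[cH:2][cH:6][cH:4]oc1=O` is a six-membered ring of five carbons and one oxygen, running C3, the carbonyl carbon, the ring oxygen, C4, C6, C2 and back to C3. The carbonyl carbon stands between C3 and the ring oxygen, so the ring is a lactone. Written with alternating bonds, the ring has C3-C2 and C6-C4 as the two double bonds of its diene, and C2-C6 as the single bond between them. C3 carries a methoxy group; C2, C6 and C4 each carry one hydrogen, and C4 is also bonded to the ring oxygen. The alkyne `C[C:1]#[C:9]OC` has its triple bond between C9 and C1, with a methoxy group on C9 and a methyl group on C1. As drawn, C3 bonds to C9, so the two methoxy-bearing carbons become neighbours, and C4 bonds to the methyl-bearing C1. C3-C2 drops to a single bond, C6-C4 drops to a single bond, and C2-C6 rises to a double bond. C9-C1, a triple bond in the alkyne, is a double bond in the product `CO[C:9]1=[C:1](C)[C@@H:4]2[CH:6]=[CH:2][C@@:3]1(OC)C(=O)O2`. That product is bicyclic, with a new six-membered carbon ring through C3, C9, C1, C4, C6 and C2, and the lactone unit spans C3 and C4 as a bridge. C3 now bears its methoxy group, the carbonyl carbon, C2 and C9; C4 bears its hydrogen, the ring oxygen, C6 and C1. In this class two molecules meet at the saddle point; level, geometries and harmonic frequencies: B3LYP-D3(BJ)/def2-SVP, gas phase; both barriers count from the separated molecules. Zero-point energy is what a molecule's vibrations keep at absolute zero; a barrier takes in its change from starting point to saddle point. The barrier goes from 17.6 kcal/mol in electronic energy to 18.4 kcal/mol with zero-point energy: by +0.8 kcal/mol. 157 reactions counted for the class: a median correction of +0.7 kcal/mol, four in five between +0.5 kcal/mol and +1.0 kcal/mol. For a further reaction of the class: its electronic barrier plus 0.7 kcal/mol, margin 0.3 kcal/mol: enough in at least four of five counted reactions. Here: 17.6 kcal/mol plus 0.7 kcal/mol makes 18.3 kcal/mol, against 18.4 kcal/mol computed: 0.1 kcal/mol apart, inside the margin.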